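Start with the groups sitting on the reacting atoms in the step as drawn: `[H]/[N:7]=[C:8](\C)N.C/[N:5]=[CH:1]\N>>C[N:5]1[CH:1](N)[NH:7][C:8]1(C)N`. Its class: steps of two public data sets, computed anew, in which bonds between the same elements form, break and change their order in the same pattern. The left-hand molecule, `[H]/[N:7]=[C:8](\C)N`, is acetamidine. Its carbon C8 carries a methyl group and an amino group and is double-bonded to N7, which carries one hydrogen. The right-hand molecule, `C/[N:5]=[CH:1]\N`, is also an amidine. Its carbon C1 carries one hydrogen and an amino group and is double-bonded to N5, which carries a methyl group. So each molecule brings one carbon-nitrogen double bond to the step, and the carbon of each double bond has an amino group on it. No formal charge appears anywhere in the drawing, and no third species is drawn.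

Two bonds form, and they join the two molecules at both ends of their double bonds. C1-N7 forms, linking the carbon of the right-hand molecule to the nitrogen of the left-hand one. N5-C8 forms, linking the nitrogen with the methyl group to the carbon with the methyl and amino groups. C1-N5 drops to a single bond, and C8-N7 drops to a single bond. No atom leaves, and no hydrogen moves from one atom to another. At the saddle point the reacting atoms form a ring of four atoms.

The product, `C[N:5]1[CH:1](N)[NH:7][C:8]1(C)N`, is a four-membered ring of alternating carbon and nitrogen atoms, and the two new bonds are two of its sides. C1 now bears a hydrogen and an amino group, C8 a methyl group and an amino group, N5 its methyl group and N7 its hydrogen. Geometries from B3LYP-D3(BJ)/def2-SVP; on them electronic energies in the gas phase, barriers from the separated molecules. At M06-2X/def2-TZVP this step's barrier is 48.8 kcal/mol, at ωB97M-V/def2-TZVP 47.9 kcal/mol: a move by -0.9 kcal/mol. Its class, 31 steps computed alike, has a median of -1.2 kcal/mol for that change, with eight of ten from -1.6 kcal/mol to -0.9 kcal/mol: this step lies at the upper edge of that span. The barrier at M06-2X/def2-TZVP with the class's median added came within 0.4 kcal/mol of the barrier at ωB97M-V/def2-TZVP in eight of ten or more of these steps: allow for as much on a next step of the class. For this step too the sum came within the allowance: 47.6 kcal/mol, 0.3 kcal/mol from its barrier at ωB97M-V/def2-TZVP; with nothing added the two barriers lie 0.9 kcal/mol apart; this step is itself among the 31 steps counted.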